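`C[C:4]1(C)[O:9][CH:1]=[C:3]1F>>C[C:4](C)=[C:3](F)[CH:1]=[O:9]`

`C[C:4]1(C)[O:9][CH:1]=[C:3]1Cl>>C[C:4](C)=[C:3](Cl)[CH:1]=[O:9]`

The pair shown is made of two reactions of a single class: from left to right as drawn, a four-electron ring opening of a 2H-oxete each time.

A single atom tells the two reactions apart: the fluoro member has fluorine on C3 and the chloro member has chlorine there. On the left-hand side of each reaction stands a four-membered ring of one oxygen and three carbons. Its atoms run in the order O9, C1, C3, C4. On the right-hand side stands an open chain, an unsaturated aldehyde. In both members O9-C4 breaks, and the ring is gone. O9-C1 rises to a double bond, C3-C4 rises to a double bond, and C1-C3 drops to a single bond. The changed group is bonded to C3 on both sides, so it stands on an atom whose bonds change. That atom is joined to C4, one end of the broken bond.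

Right-hand side less left-hand side, taken between the reactant and the product, each at its lowest located minimum: that is either member's reaction energy; which member has the lower, that is the more negative, reaction energy is said only for differences above 1.0 kcal/mol; in the solvent model no structure is relaxed again: reactants and products stand as optimised in the gas phase; the level B3LYP-D3(BJ)/def2-SVP and electronic energy are common to the four reaction energies.

For the reaction energy in the gas phase the calculation returns -32.5 kcal/mol for the fluoro member and -27.1 kcal/mol for the chloro member: a difference of 5.4 kcal/mol, and the fluoro member lies lower.

The reaction energies in a conductor-like polarizable continuum model of toluene are -32.7 kcal/mol (the fluoro member) and -27.4 kcal/mol (the chloro member); the two differ by 5.3 kcal/mol, with the fluoro member the lower.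

Run the chloro member's reaction forwards and the fluoro member's backwards, on paper: the energy of that exchange is the chloro member's reaction energy less the fluoro member's.

The step from the gas phase to the conductor-like model of toluene changes the reaction energy of the fluoro member by -0.2 kcal/mol and that of the chloro member by -0.3 kcal/mol; the difference reads +5.4 kcal/mol in the gas phase and +5.3 kcal/mol in the conductor-like model of toluene and so changes by 0.1 kcal/mol.

In this class, where 368 pairs of 264 reactions are counted, by size, reaction energies shift by 0.5 kcal/mol in the median and differences change by 0.3 kcal/mol; eight in ten differences change by no more than 0.6 kcal/mol; ranking is possible in the gas phase for 303 pairs: in the conductor-like model of toluene the ranking comes out the same in 295, opposite in none, too close to call in 8; this pair is part of that count.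

Given a further pair from this class, estimate the difference in the conductor-like model of toluene by the one in the gas phase; eight times out of ten the two lie within 0.6 kcal/mol; the lower member stays the lower in 295 of 303 pairs that can be ranked; the 0.3 kcal/mol of a difference compares with 0.5 kcal/mol for a reaction energy on its own: larger, though not double; what is measured is the change of medium, not the error of the continuum model.

Carried over unchanged, this pair's difference would be off by 0.1 kcal/mol, within the 0.6 kcal/mol allowed; in the gas phase as in the conductor-like model of toluene, the lower reaction energy belongs to the fluoro member.

How often such an estimate holds was counted on some computed cases of the class; for further cases it may hold less often.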